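`FC(F)[C:8]#[N+:2][S-:3].COC[C:6](c1ncco1)=[O:7]`

Two bonds have to be made: C8-O7 and S3-C6. Nothing has to be broken outright. I write the step down now: `FC(F)[C:8]#[N+:2][S-:3].COC[C:6](c1ncco1)=[O:7]>>COC[C@@:6]1(c2ncco2)[S:3][N:2]=[C:8](C(F)F)[O:7]1`. C8-N2 is drawn triple on the left and double on the right. O7-C6 drops to a single bond. I note those and go on.

Now the partners, one at a time. In `FC(F)[C:8]#[N+:2][S-:3]` the chain runs C8, N2, S3. C8 carries the difluoromethyl group. N2 bears the formal plus charge. S3 bears the formal minus charge and ends the chain. In `COC[C:6](c1ncco1)=[O:7]` C6 is the carbonyl carbon, and O7 is its oxygen. C6 also bears a methoxymethyl group and an oxazole ring. Neither of those groups is touched by the drawn bond changes.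

The right side is `COC[C@:6]1(c2ncco2)[O:7][C:8](C(F)F)=[N:2][S:3]1`. A new five-membered ring stands there. I trace it by labels: C6 to S3, S3 to N2, N2 to C8, C8 to O7, O7 back to C6. So both ends of the chain end up on the carbonyl unit: S3 on C6 and C8 on O7. C6 now has four different neighbours: S3, O7, the methoxymethyl group and the oxazole ring. C8 keeps the difluoromethyl group. No formal charge is drawn on the right.

As drawn, from left to right, this step is a 1,3-dipolar cycloaddition of a nitrile sulfide to a carbonyl group.

That settles the drawing. Now I need numbers, so I fix my terms. For energies, unless something else is named, an energy here is an electronic energy at B3LYP-D3(BJ)/def2-SVP in the gas phase, and a barrier is counted from the complex of the two partners. For bonds, bond orders are Wiberg bond orders in the IAO basis.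

The atoms I watch are the pairs O7 with C8 and S3 with C6. 26% into the stretch of the path in which the bonds change, the electronic energy at B3LYP-D3(BJ)/def2-SVP in the gas phase stands at 9.0 kcal/mol above the complex of the two partners; C8-O7 is 2.19 Å long (bond order 0.13), S3-C6 is 2.74 Å long (0.17).

Where does the transition state lie? The transition state comes at 42% of the stretch of the path in which the bonds change. How far have the bond changes come there? Judged by how far the bond changes have come at the transition state, 31% on average (under 40% early, over 60% late), the transition state is early; the per cent of the stretch says where it lies on the way, which is another measure. And how high is that point? The calculation gives a barrier in electronic energy above the complex of the two partners at B3LYP-D3(BJ)/def2-SVP in the gas phase that comes to 10.9 kcal/mol. Beside it stands a barrier in electronic energy above the complex of the two partners at ωB97M-V/def2-TZVP//B3LYP-D3(BJ)/def2-SVP in the gas phase that comes to 9.9 kcal/mol.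

I go back to the pairs: C8-O7 and S3-C6. 50% into the stretch of the path in which the bonds change, the electronic energy at B3LYP-D3(BJ)/def2-SVP in the gas phase stands at 10.0 kcal/mol above the complex of the two partners; C8-O7 is 1.85 Å long (bond order 0.43), S3-C6 is 2.54 Å long (0.39). The point at 50% of that stretch is not the path's end: its energy stands 33.6 kcal/mol above the minimum at the product end of the path. Across the path I note a reaction energy in electronic energy between the minima at the two ends of the path at B3LYP-D3(BJ)/def2-SVP in the gas phase that comes to -23.6 kcal/mol. For steps of this kind the more reliable ωB97M-V/def2-TZVP puts the reaction energy about 13 kcal/mol lower than B3LYP-D3(BJ)/def2-SVP does, which would make it about -37 kcal/mol for this step.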